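`[CH2:5]=[N+:6]=[N-:3].C[C:7]([N+](=O)[O-])=[CH2:9]>>C[C@@:7]1([N+](=O)[O-])[N:3]=[N:6][CH2:5][CH2:9]1`

`[CH2:5]=[N+:6]=[N-:3].CC(C)[C:7](C)=[CH2:9]>>CC(C)[C@@:7]1(C)[N:3]=[N:6][CH2:5][CH2:9]1`

Each of the two reactions drawn here, read from left to right, is a 1,3-dipolar cycloaddition of a diazo compound to an alkene.

The nitro member and the isopropyl member use the same diazo partner, diazomethane, its carbon C5 joined to N6 and N6 to the end nitrogen N3. Both alkenes also share a frame: a terminal methylene carbon, C9, double-bonded to C7, with a methyl group on C7. Two bonds form in each reaction, C5-C9 and N3-C7. C5-N6 drops to a single bond, and so does C9-C7. The one group that changes is the remaining substituent on C7: a nitro group, attached through its nitrogen, in the nitro member and an isopropyl group, attached through its central carbon, in the isopropyl member. It stands directly on C7, an atom that gains a bond. Each product is a pyrazoline, a ring of five atoms running C7, N3, N6, C5, C9, with a double bond between the two nitrogens and C7 now carrying the methyl group and the changed group.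

Both members' barriers are counted from the separated molecules; no lower barrier is named where the two lie within 1.0 kcal/mol; the geometries come from B3LYP-D3(BJ)/def2-SVP for both kinds of energy, the harmonic frequencies from the same level; all barriers here come from one level, B3LYP-D3(BJ)/def2-SVP, in the gas phase; the zero-point-corrected energy is the electronic energy plus the zero-point energy of the harmonic vibrations.

In electronic energy, the nitro member has a barrier of 5.6 kcal/mol and the isopropyl member one of 13.4 kcal/mol; the gap is 7.8 kcal/mol, and the lower barrier is the nitro member's.

In the zero-point-corrected energy the barrier is 7.7 kcal/mol for the nitro member and 15.4 kcal/mol for the isopropyl member; the nitro member's is the lower by 7.7 kcal/mol.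

The nitro member's barrier moves by +2.1 kcal/mol from electronic energy to the zero-point-corrected energy, the isopropyl member's by +2.0 kcal/mol; taken as the isopropyl member's barrier less the nitro member's, the gap is +7.8 kcal/mol in electronic energy and +7.7 kcal/mol in the zero-point-corrected energy, a move of 0.1 kcal/mol.

Taking the counted pairs of the class together, 124 pairs of 143 reactions, 1.9 kcal/mol is the median size of a barrier's move and 0.2 kcal/mol that of a gap's; eight of ten gaps move by 0.3 kcal/mol or less; where the gap is called in electronic energy, in 103 pairs, the order holds in the zero-point-corrected energy in 103, turns in none and is too close to call in none; the count takes in this pair too.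

With a further pair of the class in view, the gap in electronic energy carries over to the zero-point-corrected energy as it is, within 0.3 kcal/mol in eight cases of ten; against a gap's 0.2 kcal/mol, a barrier's own median move is 1.9 kcal/mol: twice as much or more; these numbers leave aside how near the harmonic treatment comes to the truth.

For this pair the gap's move is 0.1 kcal/mol: within the 0.3 kcal/mol that covers eight cases of ten; the order of the two holds, with the nitro member the lower in electronic energy as in the zero-point-corrected energy.

How often such an estimate holds was counted on some computed cases of the class; for further cases it may hold less often.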